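How high is the barrier for this ring and this aldehyde, and what becomes of that number at other levels of theory?

Let us start with the drawing: `COC(=O)[C:5]1=[CH:8]C[CH:6]=[CH:3]1.C1COC([CH:7]=[O:2])O1>>COC(=O)[C:5]1=[CH:3][C@H:6]2C[C@@H:8]1[O:2][C@H:7]2C1OCCO1`. On the left stands a five-membered carbon ring. C5 carries the ester group and is bonded to C8 and C3. C8 is double-bonded to C5, C3 is double-bonded to C6, and a methylene carbon links C8 and C6. The ester group therefore sits next to C8, one of the two ring atoms that react. The other reacting atom of this ring, C6, carries only a hydrogen. In the aldehyde, C7 is double-bonded to O2 and carries a hydrogen and a second five-membered ring, attached through the carbon that stands between that ring's two oxygens.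

Now compare the two sides. C6-C7 and C8-O2 are new bonds, and a fresh ring containing O2 bridges the old carbon ring. C3-C5 rises to a double bond. C6-C3, C5-C8 and C7-O2 each drop to a single bond. As drawn, from left to right, this step is a hetero-Diels-Alder reaction of a diene with a heterodienophile.

The saddle point and the minima on both sides were optimised at B3LYP-D3(BJ)/def2-SVP. At the saddle point the reacting atoms form a ring of six atoms, and the shape is endo. How high is the barrier at the level of these structures? And what does each of the other levels give on the same structures?

Unless something else is named, barriers are counted from the separated molecules and given in electronic energy, in the gas phase, at B3LYP-D3(BJ)/def2-SVP. For this step the calculation gives an 8.0 kcal/mol barrier at B3LYP-D3(BJ)/def2-SVP in the gas phase, in electronic energy, above the separated molecules. The step as a whole comes out with a reaction energy of -17.2 kcal/mol at B3LYP-D3(BJ)/def2-SVP in the gas phase, in electronic energy, between the separate, relaxed molecules of the two sides.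

Every other level here is a single point on those structures. Begin with the level whose basis set is the one used for the geometries, which yields a 10.8 kcal/mol barrier at ωB97X-D/def2-SVP//B3LYP-D3(BJ)/def2-SVP in the gas phase, in electronic energy, above the separated molecules. Its energy for the whole step is a reaction energy of -21.8 kcal/mol at ωB97X-D/def2-SVP//B3LYP-D3(BJ)/def2-SVP in the gas phase, in electronic energy, between the separate, relaxed molecules of the two sides. Measured against the starting level, going from B3LYP-D3(BJ)/def2-SVP to ωB97X-D/def2-SVP//B3LYP-D3(BJ)/def2-SVP, in electronic energy in the gas phase, raises the barrier, counted from the separated molecules, by 2.8 kcal/mol.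

Now keep that method and replace its basis set. This level yields a 15.9 kcal/mol barrier at ωB97X-D/def2-TZVP//B3LYP-D3(BJ)/def2-SVP in the gas phase, in electronic energy, above the separated molecules. For the whole step it has a reaction energy of -14.6 kcal/mol at ωB97X-D/def2-TZVP//B3LYP-D3(BJ)/def2-SVP in the gas phase, in electronic energy, between the separate, relaxed molecules of the two sides. Again against the starting level, going from B3LYP-D3(BJ)/def2-SVP to ωB97X-D/def2-TZVP//B3LYP-D3(BJ)/def2-SVP, in electronic energy in the gas phase, raises the barrier, counted from the separated molecules, by 7.9 kcal/mol.

One level remains, with a method and a basis set of its own, and it yields a 12.0 kcal/mol barrier at M06-2X/6-311+G(d,p)//B3LYP-D3(BJ)/def2-SVP in the gas phase, in electronic energy, above the separated molecules. The whole step there comes to a reaction energy of -18.2 kcal/mol at M06-2X/6-311+G(d,p)//B3LYP-D3(BJ)/def2-SVP in the gas phase, in electronic energy, between the separate, relaxed molecules of the two sides. Set beside the starting level once more, going from B3LYP-D3(BJ)/def2-SVP to M06-2X/6-311+G(d,p)//B3LYP-D3(BJ)/def2-SVP, in electronic energy in the gas phase, raises the barrier, counted from the separated molecules, by 4.0 kcal/mol.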